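Which groups sit on the reacting atoms of `[CH:9]#[N+:1][CH2-:2].C1CC([CH:8]=[CH2:5])C1>>C1CC([C@H:8]2[CH:9]=[N:1][CH2:2][CH2:5]2)C1`? C9 carries one hydrogen and a triple bond to N1, which bears the formal positive charge. C2 is a methylene end with the formal negative charge, bonded to N1. On the alkene, C8 carries the cyclobutane ring and C5 is a bare methylene end.

What must change? C9-C8 forms and C2-C5 forms. The product holds a five-membered ring with a carbon-nitrogen double bond, and its cyclobutane ring is carried along unchanged. The step drawn here, read from left to right, is a 1,3-dipolar cycloaddition of a nitrile ylide to an alkene.

How hard should the climb be? The forecaster reasoned that the frontier orbitals of the dipole lie high. It expected a strong interaction with the empty orbital of the alkene. Bending the dipole toward the transition state should cost little. The cyclobutyl group should add only slightly to the barrier. The forecaster concluded that the climb should be easy.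

How far down should the step lead? The forecaster reasoned that the dipole is a high-energy species. Its charge separation should be traded for two carbon-carbon sigma bonds and a carbon-nitrogen double bond. The alkene pi bond would be given up in that trade. The forecaster expected a strongly negative reaction energy from this exchange.

What does the saddle point cost? Energies are given in electronic energy at ωB97M-V/def2-TZVP//B3LYP-D3(BJ)/def2-SVP in the gas phase and a barrier is counted from the separated molecules, unless something else is named. The step has to pass a 7.0 kcal/mol barrier at ωB97M-V/def2-TZVP//B3LYP-D3(BJ)/def2-SVP in the gas phase, in electronic energy, above the separated molecules. The blind forecast of 8.0 kcal/mol for the barrier in electronic energy above the separated molecules at ωB97M-V/def2-TZVP//B3LYP-D3(BJ)/def2-SVP in the gas phase came out 1.0 kcal/mol too high, which counts as a hit.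

What happens to that figure as the kind of energy changes? Zero-point energy is the vibrational energy that molecules keep even at absolute zero. The zero-point term brings an 8.5 kcal/mol barrier at ωB97M-V/def2-TZVP//B3LYP-D3(BJ)/def2-SVP in the gas phase, in electronic energy with zero-point energy, above the separated molecules. The next kind along shows a 7.8 kcal/mol barrier at ωB97M-V/def2-TZVP//B3LYP-D3(BJ)/def2-SVP in the gas phase, in enthalpy, above the separated molecules. The move to free energy gives a 20.2 kcal/mol barrier at ωB97M-V/def2-TZVP//B3LYP-D3(BJ)/def2-SVP in the gas phase, in free energy (harmonic, 1 atm), above the separated molecules. A different treatment of the low modes gives a 20.6 kcal/mol barrier at ωB97M-V/def2-TZVP//B3LYP-D3(BJ)/def2-SVP in the gas phase, in free energy (low modes after Grimme, 1 atm), above the separated molecules. A change of standard state leads to an 18.3 kcal/mol barrier at ωB97M-V/def2-TZVP//B3LYP-D3(BJ)/def2-SVP in the gas phase, in free energy (harmonic, 1 M), above the separated molecules. With both changes in place the calculation has an 18.7 kcal/mol barrier at ωB97M-V/def2-TZVP//B3LYP-D3(BJ)/def2-SVP in the gas phase, in free energy (low modes after Grimme, 1 M), above the separated molecules.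

Where does the count start? The two partners also form a complex at the reactant end of the path. From that complex the calculation finds a 9.9 kcal/mol barrier at ωB97M-V/def2-TZVP//B3LYP-D3(BJ)/def2-SVP in the gas phase, in electronic energy, above the complex of the two partners. Its free-energy counterpart is a 14.4 kcal/mol barrier at ωB97M-V/def2-TZVP//B3LYP-D3(BJ)/def2-SVP in the gas phase, in free energy (harmonic, 1 M), above the complex of the two partners. The gap between the two zeros is a question of its own. Counted from the complex of the two partners the barrier in electronic energy at B3LYP-D3(BJ)/def2-SVP in the gas phase is 4.0 kcal/mol higher than counted from the separated molecules. One caution: in a basis of this size each partner borrows the other's basis functions once the two are close, which lowers the complex and the transition state by a few kcal/mol against the separated molecules (basis-set superposition).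

Where does the step lead? The two sides stand at a reaction energy of -76.3 kcal/mol at ωB97M-V/def2-TZVP//B3LYP-D3(BJ)/def2-SVP in the gas phase, in electronic energy, between the separate, relaxed molecules of the two sides. The blind forecast of -70.0 kcal/mol for the reaction energy in electronic energy between the separate, relaxed molecules of the two sides at ωB97M-V/def2-TZVP//B3LYP-D3(BJ)/def2-SVP in the gas phase came out 6.3 kcal/mol too high. The path itself has a reaction energy of -73.2 kcal/mol at ωB97M-V/def2-TZVP//B3LYP-D3(BJ)/def2-SVP in the gas phase, in electronic energy, between the minima at the two ends of the path. The same minima carry a reaction energy of -66.1 kcal/mol at B3LYP-D3(BJ)/def2-SVP in the gas phase, in electronic energy, between the minima at the two ends of the path.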